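Which bonds have to be made and broken in `Cc1ccc([N+:3](=[CH2:5])[CH-:1]/[CH:8]=[CH:6]/C)cc1>>Cc1ccc([N:3]2[CH2:5][C@@H:6](C)[CH:8]=[CH:1]2)cc1`?

The one bond to make is C5-C6, and none has to be broken. As drawn, from left to right, this step is a 1,5-electrocyclisation of a C-vinyl azomethine ylide.

On the left side, N3 bears a formal positive charge and C1 a formal negative charge, and the molecule as a whole is neutral. N3 carries a para-methylphenyl ring and stands double-bonded to C5 and single-bonded to C1. C5 is a methylene end. C1 has one hydrogen and is joined to C8, which has one hydrogen as well. C8 stands double-bonded to C6, and C6 carries a methyl group and one hydrogen, with that methyl group drawn trans to C1 across the double bond.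

On the right side, the molecule has no formal charges. C5-C6 closes a five-membered ring made of N3, C5, C6, C8 and C1. N3-C5 drops to a single bond, C8-C6 drops to a single bond, and C1-C8 rises to a double bond. C6 is now a stereocentre, drawn with one configuration, and bears its methyl group, its hydrogen, C5 and C8.

Both levels are run on one set of geometries, from B3LYP-D3(BJ)/def2-SVP; all energies are electronic energies in the gas phase; each reaction energy is taken between the reactant and the product, each at its lowest located minimum. This step's reaction energy reads -44.5 kcal/mol at M06-2X/def2-TZVP and -47.7 kcal/mol at ωB97M-V/def2-TZVP; the shift is -3.2 kcal/mol. For this class (169 counted steps), the median shift is -3.5 kcal/mol, with eight of ten between -4.4 kcal/mol and -2.1 kcal/mol; among those counted, this step lies inside that span. On a further step of the class, the reaction energy at ωB97M-V/def2-TZVP is estimated as the one at M06-2X/def2-TZVP less 3.5 kcal/mol; 1.4 kcal/mol is the margin (how far that span reaches from its median); that margin is on the change of level alone. Worked on this step, -44.5 kcal/mol less 3.5 kcal/mol makes -48.0 kcal/mol; at ωB97M-V/def2-TZVP the calculation gives -47.7 kcal/mol; the difference, 0.3 kcal/mol, is inside the margin; if the 3.5 kcal/mol is left out, the gap comes to 3.2 kcal/mol.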